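`FC(F)(F)C[C@@:3]1([Cl:5])[N:8]=[N:7]1`

Two bonds have to break, C3-N8 and C3-N7, and none forms: `FC(F)(F)C[C@@:3]1([Cl:5])[N:8]=[N:7]1>>FC(F)(F)C[C:3][Cl:5].[N:8]#[N:7]`. The step drawn here, read from left to right, is a loss of dinitrogen from a diazirine to a carbene. The reactant holds a three-membered ring. Its ring atoms are C3, N8 and N7. C3 also bears Cl5 and a methylene carbon, and that methylene carries the trifluoromethyl group. N8-N7 is drawn double on the left and triple on the right. C3-Cl5 is drawn single on both sides. On the right, C3 keeps just those two neighbours.

I fix my questions now. Do C3-N8 and C3-N7 stretch evenly on the way to the transition state? How far has each come there? How high is the climb, and where does it end?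

I start at the left. The optimised structure has C3-N8 measuring 1.45 Å at the reactant end of the path and C3-N7 measuring 1.45 Å. Now I move to the transition state. The calculation has 2.08 Å for C3-N8 and 1.77 Å for C3-N7 at the transition state. Is this a true saddle point? It has a single imaginary frequency of 503i cm-1.

Lengths alone leave me short, so I count bonds. Here, by bond order is meant the Wiberg bond order in the IAO basis, by charge the IAO charge, at B3LYP-D3(BJ)/def2-SVP. For the two ring bonds I get a C3-N8 bond order of 0.49 at the transition state and a C3-N7 bond order of 0.62. How far is that along each bond's change? C3-N8 stands at 49% of its change in bond order, and C3-N7 stands at 35% of its change in bond order. On average the two breaking bonds stand at 42% of their change in bond order. Where does that place the saddle point? The saddle point is central. How many stages are there? The path has a single stage.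

What of the other two bonds on C3 and in the ring? I note an N8-N7 bond order of 2.42 at the transition state and a C3-Cl5 bond order of 1.18. And what happens to the charge on the carbon that is being freed? I set a charge of 0.14 e on C3 at the reactant end of the path beside a charge of -0.07 e on C3 at the transition state.

Now I turn to energy. Throughout, unless something else is named, an energy here is an electronic energy at ωB97M-V/def2-TZVP on geometries from B3LYP-D3(BJ)/def2-SVP in the gas phase, and a barrier is counted from the minimum at the reactant end of the path. How high is the climb? The calculation gives a barrier of 35.5 kcal/mol in electronic energy above the minimum at the reactant end of the path at ωB97M-V/def2-TZVP//B3LYP-D3(BJ)/def2-SVP in the gas phase. Where does the step end? It closes with a reaction energy in electronic energy between the minima at the two ends of the path at ωB97M-V/def2-TZVP//B3LYP-D3(BJ)/def2-SVP in the gas phase that comes to 7.7 kcal/mol.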